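`C/[N+:5]([CH2-:3])=[CH:4]/C#N.O=[N+]([O-])[CH:2]=[CH2:7]`

Both reactions join the same ylide, `[CH2-:3]/[N+:5](C)=[CH:4]\C#N`, to a terminal alkene. In the ylide, N5 carries a methyl group and links two carbons: C3 is a methylene end, and C4 bears a hydrogen and the cyano group. The alkene carbons are C2 and C7. C7 is a methylene end, and C2 holds the one group that differs: a nitro group in `[CH2:7]=[CH:2][N+](=O)[O-]`, a cyclopropyl group in `[CH2:7]=[CH:2]C1CC1`. Two bonds form, C4-C2 and C3-C7. The varied group stands directly on an atom that gains a bond. The products are `CN1CC[C@@H]([N+](=O)[O-])[C@@H]1C#N` and `CN1CC[C@@H](C2CC2)[C@@H]1C#N`.

From these structures the forecaster reasoned that the addition would be governed mainly by how well the alkene could accept electrons. The forecaster pictured a ylide with electron-rich termini. The forecaster judged that the cyclopropyl group would pull no density out of the alkene and would leave it an unactivated olefin. The forecaster argued that the nitro group would polarize the double bond and make C7 strongly electrophilic toward C3. It expected the nitro group to lower the alkene's empty orbital and shrink the frontier-orbital gap with the ylide. The forecaster concluded that the nitro member would have the lower barrier and estimated by how much.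

The level is ωB97M-V/def2-TZVP//B3LYP-D3(BJ)/def2-SVP in the gas phase and the energies are given in electronic energy, unless something else is named; a barrier is counted from the separated molecules. On the ranking of the two members, the blind forecast that the nitro member would have the lower barrier holds: the barrier in electronic energy above the separated molecules at ωB97M-V/def2-TZVP//B3LYP-D3(BJ)/def2-SVP in the gas phase for the nitro member, -5.3 kcal/mol, is lower than that for the cyclopropyl member, 3.7 kcal/mol. The blind forecast of 10.0 kcal/mol for the gap by which the nitro member would lie below the other, both barriers taken in electronic energy above the separated molecules at ωB97M-V/def2-TZVP//B3LYP-D3(BJ)/def2-SVP in the gas phase, came out 1.0 kcal/mol too large, which counts as a hit. With the nitro group on C2 in place of the cyclopropyl group, the barrier in electronic energy above the separated molecules at ωB97M-V/def2-TZVP//B3LYP-D3(BJ)/def2-SVP in the gas phase of the nitro member lies 9.0 kcal/mol below that of the cyclopropyl member. The barrier in electronic energy above the separated molecules at B3LYP-D3(BJ)/def2-SVP in the gas phase for the cyclopropyl member, 0.4 kcal/mol, is higher than that for the nitro member, -10.3 kcal/mol.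

Next come the two transition states. Charges are IAO charges and bond orders are Wiberg bond orders in the IAO basis, at B3LYP-D3(BJ)/def2-SVP. The varied group stands on C2, where C4-C2 forms. For that bond, the share of its change in bond order that C4-C2 has made at the transition state of the nitro member, 12%, is smaller than that at the transition state of the cyclopropyl member, 23%. The other new bond joins the two methylene ends, where C3-C7 forms. For C3-C7, the share of its change in bond order that C3-C7 has made at the transition state of the nitro member, 27%, is smaller than that at the transition state of the cyclopropyl member, 33%. The transition state is early in both members. One ring closure ends with a reaction energy for the nitro member of -65.1 kcal/mol in electronic energy between the separate, relaxed molecules of the two sides at ωB97M-V/def2-TZVP//B3LYP-D3(BJ)/def2-SVP in the gas phase. The other ends with a reaction energy for the cyclopropyl member of -64.1 kcal/mol in electronic energy between the separate, relaxed molecules of the two sides at ωB97M-V/def2-TZVP//B3LYP-D3(BJ)/def2-SVP in the gas phase.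

Four carbons carry the new bonds. The two members are about the same in the charge on C3 and the charge on C2, all at the transition state. C4 is the partner of C2 in the new bond. At that carbon, the charge on C4 at the transition state of the nitro member, -0.17 e, is more positive than that at the transition state of the cyclopropyl member, -0.20 e. C7 is the neighbour of C2 in the alkene. At that end, the charge on C7 at the transition state of the nitro member, -0.28 e, is more positive than that at the transition state of the cyclopropyl member, -0.32 e. Which charge goes along with the barrier in this pair?

In this pair the lower barrier in electronic energy above the separated molecules at ωB97M-V/def2-TZVP//B3LYP-D3(BJ)/def2-SVP in the gas phase goes with the less negative charge on C7 at the transition state.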